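`C[Si](C)(C)[C:8](=[O:4])[CH:2]=[C:6]=[O:3].C[C:5]#[CH:1]`

A trimethylsilyl group sits on the carbonyl carbon C8 of one molecule, and a methyl group sits on the alkyne carbon C5 of the other: `C[Si](C)(C)[C:8](=[O:4])[CH:2]=[C:6]=[O:3].C[C:5]#[CH:1]>>C[Si](C)(C)[c:8]1[o:4][c:5](C)[cH:1][c:6](=[O:3])[cH:2]1`. C8 also carries O4 and is joined through C2 to the ketene carbon C6, which carries O3. The other alkyne carbon, C1, carries a hydrogen. Two bonds form, O4-C5 and C6-C1. The drawn product is a six-membered ring with one oxygen in it. As drawn, from left to right, this step is a [4+2] cycloaddition of an alpha-oxoketene with an alkyne to a 4H-pyran-4-one.

The forecaster reasoned that this ketene would be a reactive partner in the ring closure. It thought an unactivated alkyne would be a poorer partner than an alkene. The silyl group on C8 was expected to stand near the new oxygen-carbon bond and give little electronic help. From all this one would expect a barrier somewhat above that of an alkene partner. The forecaster reasoned that two pi bonds would be traded for two new sigma bonds. It expected the new ring to add further stabilization through cyclic delocalization. It assumed that electronic energy with no vibrational terms would exaggerate the gain. The forecaster concluded that the step would run strongly downhill.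

Now to the height of the climb: what follows is electronic energy at ωB97M-V/def2-TZVP on geometries from B3LYP-D3(BJ)/def2-SVP in the gas phase wherever nothing else is named, with each barrier counted from the separated molecules. For the saddle point, the calculation finds a 19.7 kcal/mol barrier in electronic energy above the separated molecules at ωB97M-V/def2-TZVP//B3LYP-D3(BJ)/def2-SVP in the gas phase. The blind forecast of 25.0 kcal/mol for the barrier in electronic energy above the separated molecules at ωB97M-V/def2-TZVP//B3LYP-D3(BJ)/def2-SVP in the gas phase came out 5.3 kcal/mol too high.

The same saddle point can be quoted in other ways. The next rung is a 20.7 kcal/mol barrier in electronic energy with zero-point energy above the separated molecules at ωB97M-V/def2-TZVP//B3LYP-D3(BJ)/def2-SVP in the gas phase. Beyond it stands a 20.1 kcal/mol barrier in enthalpy above the separated molecules at ωB97M-V/def2-TZVP//B3LYP-D3(BJ)/def2-SVP in the gas phase.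

The quantity that sets the rate of a step weighs the heat taken up on reaching the saddle point against temperature times the entropy change on the way there.

The plain treatment of the vibrations yields a 32.1 kcal/mol barrier in free energy (harmonic, 1 atm) above the separated molecules at ωB97M-V/def2-TZVP//B3LYP-D3(BJ)/def2-SVP in the gas phase. Handling the low modes separately yields a 32.6 kcal/mol barrier in free energy (low modes after Grimme, 1 atm) above the separated molecules at ωB97M-V/def2-TZVP//B3LYP-D3(BJ)/def2-SVP in the gas phase. Changing the standard state brings a 30.2 kcal/mol barrier in free energy (harmonic, 1 M) above the separated molecules at ωB97M-V/def2-TZVP//B3LYP-D3(BJ)/def2-SVP in the gas phase. With both changes, the figure is a 30.7 kcal/mol barrier in free energy (low modes after Grimme, 1 M) above the separated molecules at ωB97M-V/def2-TZVP//B3LYP-D3(BJ)/def2-SVP in the gas phase.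

That leaves the question of where the step leads. The path closes with a reaction energy in electronic energy between the minima at the two ends of the path at ωB97M-V/def2-TZVP//B3LYP-D3(BJ)/def2-SVP in the gas phase that comes to -57.9 kcal/mol. The geometry method has a reaction energy in electronic energy between the minima at the two ends of the path at B3LYP-D3(BJ)/def2-SVP in the gas phase that comes to -61.1 kcal/mol. The calculation also gives a reaction energy in electronic energy between the separate, relaxed molecules of the two sides at ωB97M-V/def2-TZVP//B3LYP-D3(BJ)/def2-SVP in the gas phase that comes to -62.9 kcal/mol. The blind forecast of -52.0 kcal/mol for the reaction energy in electronic energy between the separate, relaxed molecules of the two sides at ωB97M-V/def2-TZVP//B3LYP-D3(BJ)/def2-SVP in the gas phase came out 10.9 kcal/mol too high.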